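The bonds to be broken in `C[C:4]1=[C:9](c2ccncc2)[CH2:6][N:5]=[N:7][CH2:1]1>>C[C:4]([C:9](c1ccncc1)=[CH2:6])=[CH2:1].[N:5]#[N:7]` are C6-N5 and C1-N7, and no pair of atoms that starts unbonded has to be joined. The reactant is a six-membered ring of four carbons and two nitrogens: C4, C9, C6, N5, N7 and C1 in that order around it, with C1 closing back onto C4. C4 bears a methyl group, C9 bears a second six-membered ring, of five carbons and one nitrogen, attached through the carbon opposite that nitrogen, and C6 and C1 are methylene carbons, each bonded to one ring nitrogen. The drawn ring holds two double bonds, C9-C4 and N7-N5, separated on each side by a methylene carbon. With C6-N5 and C1-N7 broken, N5 and N7 are bonded only to one another, so N7-N5 rises to a triple bond, giving `N#N`. The four carbons remain joined as a chain running C6, C9, C4, C1. Each methylene carbon now needs a second bond to its carbon neighbour: C6-C9 rises to a double bond and C4-C1 rises to a double bond, while C9-C4 drops to a single bond. The result is the diene `C=C(C)C(=C)c1ccncc1`. Neither the methyl group nor the second ring has a bond that changes. One molecule goes in, two come out, and all of these changes belong to one step. How high is the saddle point of that step?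

Energies are electronic, at B3LYP-D3(BJ)/def2-SVP; the barrier is counted from the minimum at the reactant end of the path; each number in a solvent rests on single points at the gas-phase geometries and is set against the gas phase; 0.5 kcal/mol or less counts as about the same. For the step from ring to diene the calculation gives a barrier of 11.5 kcal/mol in the gas phase. The reactant end of the path is the ring `C[C:4]1=[C:9](c2ccncc2)[CH2:6][N:5]=[N:7][CH2:1]1`, with C6-N5 and C1-N7 intact. With the conductor-like model, acetonitrile raises the barrier by 2.1 kcal/mol; toluene raises it by 1.2 kcal/mol. With SMD, acetonitrile raises the barrier by 3.1 kcal/mol; toluene raises it by 1.8 kcal/mol. The two continuum models part most for acetonitrile: SMD gives a barrier 1.0 kcal/mol higher than the conductor-like model. C6 and C1 each end as a terminal methylene carbon of the diene. By charge is meant the IAO charge. The labelled atoms are the ring atoms as drawn, the carbons C1, C4, C6 and C9 and the nitrogens N5 and N7; at them C6-N5 and C1-N7 break, C6-C9 rises to a double bond, C4-C1 rises to a double bond, N7-N5 rises to a triple bond and C9-C4 drops to a single bond. At the transition state the labelled atoms bear about as much charge, signs aside, as at the reactant end of the path. Of every 100 steps computed alike whose labelled atoms bear about as much charge, signs aside, at the transition state, acetonitrile in the conductor-like model lowers the barrier in 51, leaves it about the same in 33 and raises it in 16: this step is one of the 16 with the higher barrier; in SMD acetonitrile raises this step's barrier.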